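Look first at what sits on the reacting atoms. In `CS[CH:1]=[C:4]=O` the carbon C1 carries a methylthio group and a hydrogen, and C4 is the middle carbon of the cumulated unit, doubly bonded to oxygen. In `C1C[CH:5]=[CH:2]O1` you see a five-membered ring; C2 is bonded to the ring oxygen, and C5 is bonded to a ring methylene. What must happen? C1-C2 forms and C4-C5 forms, while C1-C4 drops to a single bond and C5-C2 drops to a single bond. The result is `CS[C@@H]1C(=O)[C@@H]2CCO[C@H]12`, a four-membered ketone ring sharing an edge with the oxygen ring.

How high would you put the climb, with only these drawings in hand? The forecaster reasoned that C5 would attack C4, with the oxygen on C2 expected to steady a growing positive charge. It thought that the sulfur group would spread the negative character on C1. Both substituents were expected to bring the barrier below that of a plain pair of partners. For the reaction energy the forecaster argued that trading two pi bonds for two sigma bonds should release much energy, and it thought that the small ring would take back a part.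

Now to the numbers, and one convention beforehand: barriers are counted from the separated molecules; unless something else is named they are given in electronic energy, in the gas phase, at ωB97M-V/def2-TZVP//B3LYP-D3(BJ)/def2-SVP. For this saddle point the calculation gives a 10.6 kcal/mol barrier in electronic energy above the separated molecules at ωB97M-V/def2-TZVP//B3LYP-D3(BJ)/def2-SVP in the gas phase. On the height of the climb, the blind forecast of 22.0 kcal/mol for the barrier in electronic energy above the separated molecules at ωB97M-V/def2-TZVP//B3LYP-D3(BJ)/def2-SVP in the gas phase was 11.4 kcal/mol too high. Between the two ends of the step lies a reaction energy of -27.2 kcal/mol in electronic energy between the separate, relaxed molecules of the two sides at ωB97M-V/def2-TZVP//B3LYP-D3(BJ)/def2-SVP in the gas phase. The blind forecast of -30.0 kcal/mol for the reaction energy in electronic energy between the separate, relaxed molecules of the two sides at ωB97M-V/def2-TZVP//B3LYP-D3(BJ)/def2-SVP in the gas phase was 2.8 kcal/mol too low.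

From where else can you count? The two partners form a complex on their way in, and from that zero you find a 14.4 kcal/mol barrier in electronic energy above the complex of the two partners at ωB97M-V/def2-TZVP//B3LYP-D3(BJ)/def2-SVP in the gas phase.

What do other levels make of the same geometries? Set side by side, the barrier in electronic energy above the separated molecules in the gas phase, always with the saddle point and the minima on both sides as optimised at B3LYP-D3(BJ)/def2-SVP, comes to 4.5 kcal/mol at B3LYP-D3(BJ)/def2-SVP, 7.8 kcal/mol at B3LYP-D3(BJ)/def2-TZVP, 2.8 kcal/mol at PBE0-D3(BJ)/def2-SVP, 11.0 kcal/mol at ωB97X-D/def2-TZVP and 10.6 kcal/mol at ωB97M-V/def2-TZVP. Against the geometry's own level, in electronic energy in the gas phase, the change from B3LYP-D3(BJ)/def2-SVP to B3LYP-D3(BJ)/def2-TZVP//B3LYP-D3(BJ)/def2-SVP raises the barrier, counted from the separated molecules, by 3.3 kcal/mol. With the other functional in the same basis, in electronic energy in the gas phase, the change from B3LYP-D3(BJ)/def2-SVP to PBE0-D3(BJ)/def2-SVP//B3LYP-D3(BJ)/def2-SVP lowers the barrier, counted from the separated molecules, by 1.7 kcal/mol. And for the fourth level, in electronic energy in the gas phase, the change from B3LYP-D3(BJ)/def2-SVP to ωB97X-D/def2-TZVP//B3LYP-D3(BJ)/def2-SVP raises the barrier, counted from the separated molecules, by 6.5 kcal/mol.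

Last, the surroundings. For toluene, going from the gas phase to a conductor-like polarizable continuum model of toluene at B3LYP-D3(BJ)/def2-SVP, in electronic energy, lowers the barrier, counted from the separated molecules, by 1.6 kcal/mol, and going from the gas phase to the SMD (solvation model based on density) continuum model of toluene at B3LYP-D3(BJ)/def2-SVP, in electronic energy, lowers the barrier, counted from the separated molecules, by 1.3 kcal/mol. For acetonitrile, going from the gas phase to a conductor-like polarizable continuum model of acetonitrile at B3LYP-D3(BJ)/def2-SVP, in electronic energy, lowers the barrier, counted from the separated molecules, by 3.3 kcal/mol, and going from the gas phase to the SMD (solvation model based on density) continuum model of acetonitrile at B3LYP-D3(BJ)/def2-SVP, in electronic energy, lowers the barrier, counted from the separated molecules, by 3.7 kcal/mol.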